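`CC(=O)[C:6]#[N+:5][O-:3].CCS(=O)(=O)[C:1]#[N:7]`

Two bonds have to be made, C6-N7 and O3-C1, and every link between atoms drawn on the left stays in place on the right: `CC(=O)[C:6]#[N+:5][O-:3].CCS(=O)(=O)[C:1]#[N:7]>>CCS(=O)(=O)[c:1]1[o:3][n:5][c:6](C(C)=O)[n:7]1`. As drawn, from left to right, this step is a 1,3-dipolar cycloaddition of a nitrile oxide to a nitrile. Partner A is `CC(=O)[C:6]#[N+:5][O-:3]`, which bears O3, N5 and C6, and partner B is `CCS(=O)(=O)[C:1]#[N:7]`, which bears C1 and N7.

In partner A, C6 carries the acetyl group and is joined by a triple bond to N5, which bears the formal positive charge; O3 bears the formal negative charge. In partner B, C1 carries the ethylsulfonyl group and is joined by a triple bond to N7. The drawing pairs the carbon of partner A with the nitrogen of partner B, and the oxygen of partner A with the carbon of partner B. The product is a five-membered ring running C1, O3, N5, C6, N7 and back to C1, with the acetyl group on C6 and the ethylsulfonyl group on C1.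

Several things remain open. How long are the new bonds at the saddle point, and how far have they come? Do they change in a single passage or in separate ones, and which of them moves first? Which partner gives electrons?

The optimised saddle point has 2.04 Å for C6-N7 and 2.24 Å for O3-C1 at the transition state, and it carries a single imaginary frequency of 365i cm-1. In the finished ring the calculation has a C6-N7 distance of 1.38 Å at the product end of the path and an O3-C1 distance of 1.34 Å. For the extent of change, the charges are IAO charges and the bond orders are of Wiberg's kind, in the IAO basis, at B3LYP-D3(BJ)/def2-SVP. The forming ring at the saddle point has C6-N7 with a bond order of 0.32 at the transition state and O3-C1 with a bond order of 0.21. The links already present appear as N5-O3 with a bond order of 1.40, C6-N5 with a bond order of 2.08 and N7-C1 with a bond order of 2.61. On average the two forming bonds stand at 22% of their change in bond order, and this is an early transition state.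

Now the sequence. Along the path the bonds change in one stage. As for the order of events, along the path C6-N7 changes before O3-C1.

What about the flow of electrons? Among the frontier orbitals, the gap from the HOMO of partner B to the LUMO of partner A at B3LYP-D3(BJ)/def2-SVP, 6.8 eV, is larger than the gap from the HOMO of partner A to the LUMO of partner B at B3LYP-D3(BJ)/def2-SVP, 6.4 eV. In the saddle-point structure, partner A has given up 0.03 e of charge at the transition state, and partner B has taken up 0.03 e of charge at the transition state.

How high is the barrier? From here on, what follows is free energy (harmonic, 1 M) at ωB97X-D/def2-TZVP on geometries from B3LYP-D3(BJ)/def2-SVP in the gas phase wherever nothing else is named, with each barrier counted from the separated molecules. The calculation arrives at a barrier in free energy (harmonic, 1 M) above the separated molecules at ωB97X-D/def2-TZVP//B3LYP-D3(BJ)/def2-SVP in the gas phase that comes to 24.6 kcal/mol.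

What does a surrounding continuum do to that height? Going from the gas phase to the SMD (solvation model based on density) continuum model of acetonitrile at B3LYP-D3(BJ)/def2-SVP, in electronic energy, raises the barrier, counted from the separated molecules, by 3.3 kcal/mol. Going from the gas phase to the SMD (solvation model based on density) continuum model of toluene at B3LYP-D3(BJ)/def2-SVP, in electronic energy, raises the barrier, counted from the separated molecules, by 1.7 kcal/mol.

Where does the step end? It closes with a -42.1 kcal/mol reaction energy in free energy (harmonic, 1 M) between the separate, relaxed molecules of the two sides at ωB97X-D/def2-TZVP//B3LYP-D3(BJ)/def2-SVP in the gas phase.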